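Student: How high is the barrier when these two molecules close to a ring, and what does the transition state look like?

Tutor: Let me begin with somebody who saw only the drawn structures. The forecaster thought at once of a ring closure in which both new bonds are made in the same event. It reasoned that the unsubstituted three-atom component should be a very reactive one of its kind. It also reasoned that the methylthio group would raise the donor orbital of the alkene, and that this should take a little off the barrier. The forecaster concluded that the barrier would be low. As to geometry, the forecaster argued that the oxygen end would be the weaker bond former, so the new bond to oxygen was expected to be the longer of the two at the saddle point. The carbon bearing sulfur was thought to be the less willing end of the alkene, so the forecaster expected the difference between the two lengths to stay moderate. With a low barrier and much heat released on closing the ring, the forecaster inferred that the transition state would come early, and that both new bonds would still be long there.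

Now to the structures and then to the calculation. To fix the names, partner A is `[CH:4]#[N+:7][O-:1]`, which bears O1, C4 and N7, and partner B is `[CH2:9]=[CH:6]SC`, which bears C6 and C9. As drawn, C4-C6 forms and O1-C9 forms, and the product `CS[C@H:6]1[CH:4]=[N:7][O:1][CH2:9]1` is a ring of five atoms with the methylthio group on C6. The triple bond C4-N7 drops to a double bond, and the double bond C6-C9 drops to a single bond. At the saddle point the reacting atoms form a ring of five atoms, and the path runs in one stage.

Take the carbon-carbon contact to start with. The optimised saddle point has C4-C6 at 2.15 Å at the transition state, against C4-C6 at 1.50 Å at the product end of the path. The blind forecast of 2.17 Å for C4-C6 at the transition state is 0.02 Å longer than the calculated value and counts as a hit. For the contact to oxygen the same structure shows O1-C9 at 2.33 Å, and the ring ends with O1-C9 at 1.44 Å at the product end of the path. On that length, the blind forecast of 2.40 Å for O1-C9 at the transition state is 0.07 Å longer than the calculated value and counts as a hit.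

How far have the bonds come? A word on definitions is needed here: charges are IAO charges and bond orders are Wiberg bond orders in the IAO basis, at B3LYP-D3(BJ)/def2-SVP. By that count C4-C6 has made 33% of its change in bond order at the transition state, and O1-C9 has made 26% of its change in bond order. Over the pair, the two forming bonds have made 30% of their change in bond order on average. Regarding the place of the saddle point on the path, the blind forecast that the transition state would be early holds: the saddle point is early.

What remains is the height of the climb, and it needs a convention: what follows is enthalpy at ωB97M-V/def2-TZVP on geometries from B3LYP-D3(BJ)/def2-SVP in the gas phase wherever nothing else is named, with each barrier counted from the separated molecules. The ring closure comes with a -43.4 kcal/mol reaction energy in enthalpy between the separate, relaxed molecules of the two sides at ωB97M-V/def2-TZVP//B3LYP-D3(BJ)/def2-SVP in the gas phase. It is instructive to split the climb into parts: the 21.1 kcal/mol of electronic energy to distort partner A, the 5.9 kcal/mol of electronic energy to distort partner B and the electronic interaction energy of -13.6 kcal/mol between them add up to the barrier of 13.4 kcal/mol in electronic energy above the separated molecules at B3LYP-D3(BJ)/def2-SVP in the gas phase. For the enthalpy, the calculation finds an 18.3 kcal/mol barrier in enthalpy above the separated molecules at ωB97M-V/def2-TZVP//B3LYP-D3(BJ)/def2-SVP in the gas phase. Set against this, the blind forecast of 10.0 kcal/mol for the barrier in enthalpy above the separated molecules at ωB97M-V/def2-TZVP//B3LYP-D3(BJ)/def2-SVP in the gas phase lies 8.3 kcal/mol under the calculated value.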